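Study note on one step, straight from the drawing: `C[NH:5][NH:9][CH:2](O)[CH2:4]C>>C/[N:5]=[NH+:9]/[CH-:2]O.C[CH3:4]`. The steps classed with this one are steps that start from one molecule, taken from a public data set and computed anew; they share one pattern of bonds with it: a carbon-hydrogen bond forms, a carbon-carbon bond breaks, a hydrogen-nitrogen bond breaks and a nitrogen-nitrogen single bond becomes a double bond. For the class it counts which bonds change and which of them share an atom, nothing else in the molecule; no member has more than 10 non-hydrogen atoms.

The bonds to make and break: C4-H5 forms, C2-C4 breaks, N5-H5 breaks. Two atoms each appear in two of these bonds: H5 in C4-H5 and N5-H5, and C4 in C4-H5 and C2-C4. The reactant `C[CH2:4][CH:2](O)[NH:9][NH:5]C` is one open chain with no ring in it. Its two nitrogens are joined by a single bond. N5 carries a methyl group and H5. N9 carries one hydrogen and links the nitrogen pair to C2. C2 bears a hydroxyl group, one hydrogen and C4. C4 is a methylene carbon with a methyl group on it.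

The drawing on the right has two separate molecules. One is ethane, `C[CH3:4]`: C4 with its methyl group, now holding the former H5 as its third hydrogen. The other is `C/[N:5]=[NH+:9]/[CH-:2]O`, neutral overall but drawn with two formal charges. What is new in it is the double bond between the nitrogens, a formal positive charge on N9, which keeps its hydrogen, and a formal negative charge on C2.

In this class one molecule passes through the saddle point; level, geometries and harmonic frequencies: B3LYP-D3(BJ)/def2-SVP, gas phase; both barriers count from the minimum at the reactant end of the path. A barrier with zero-point energy is the electronic barrier plus the change in the energy that vibrations retain at absolute zero. This step's barrier is 64.2 kcal/mol in electronic energy and 59.0 kcal/mol with zero-point energy: a correction of -5.2 kcal/mol. -5.3 kcal/mol is the median correction over 51 of the class's steps, and -6.0 kcal/mol to -4.7 kcal/mol holds four in five of them; the step told here lies inside that range. With only the electronic barrier of a further step in hand: take off 5.3 kcal/mol, keep 0.7 kcal/mol as margin; at least four of five counted steps lay inside. Checked on this step itself: 58.9 kcal/mol from the rule, 59.0 kcal/mol from the calculation, a distance of 0.1 kcal/mol, inside the margin. B3LYP-D3(BJ)/def2-SVP puts this step's electronic barrier too low: on the same geometries ωB97M-V/def2-TZVP gives 71.3 kcal/mol.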